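`C[C:4](C)=[N+:9](Cc1ccccc1)[BH3-:1]>>C[CH:4](C)[N:9](Cc1ccccc1)[BH2:1]`

`CC(C)(C)[N+:9]([BH3-:1])=[C:4](C)C>>CC(C)(C)[N:9]([BH2:1])[CH:4](C)C`

The pair shown is made of two reactions of a single class: each time, from left to right as drawn, a hydride shift from boron to carbon in the Lewis adduct of a borane and an imine.

Both left-hand sides carry one core: N9 is joined to C4 by a double bond and to B1 by a single bond. C4 bears two methyl groups, and B1 bears three hydrogens, one of them H1. The drawing gives N9 a formal positive charge and B1 a formal negative charge. Both right-hand sides have the former H1 on C4, B1 is left with two hydrogens, and the formal charges on N9 and B1 are gone. H1-C4 is the new bond, B1-H1 is lost, and C4-N9 drops to a single bond; these changes are the same in both members. The one group that differs is the substituent on N9. In the benzyl member it is a benzyl group, joined to N9 through a methylene carbon that carries a phenyl ring. In the tert-butyl member it is a tert-butyl group, joined to N9 through a carbon that bears three methyl groups. On the left-hand and right-hand sides alike, this group stands directly on N9, an atom whose bonds change, and two bonds away from both C4 and B1.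

Neither kind of energy has structures of its own: structures and harmonic frequencies are those of B3LYP-D3(BJ)/def2-SVP; lower means more negative or less positive, and a lower member is named only where the two differ by more than 1.0 kcal/mol; neither the level nor the medium changes: each number is a reaction energy at B3LYP-D3(BJ)/def2-SVP in the gas phase; for both members the reaction energy is taken between the reactant and the product, each at its lowest located minimum, right-hand side less left-hand side; each free energy is that of ideal gases at 1 atm and 298.15 K. The reaction energies in electronic energy are -23.1 kcal/mol (the benzyl member) and -30.1 kcal/mol (the tert-butyl member), so that the tert-butyl member lies 7.0 kcal/mol lower. For the reaction energy in free energy the calculation returns -20.3 kcal/mol for the benzyl member and -27.7 kcal/mol for the tert-butyl member: the tert-butyl member is lower in reaction energy by 7.4 kcal/mol. The tert-butyl member's reaction energy less the benzyl member's equals the energy of an exchange on paper, in which the tert-butyl member's reaction runs forwards and the benzyl member's backwards. On going from electronic energy to free energy the reaction energy of the benzyl member shifts by +2.8 kcal/mol, the one of the tert-butyl member by +2.4 kcal/mol: the difference goes from -7.0 kcal/mol to -7.4 kcal/mol, a change of 0.4 kcal/mol. Within the class (130 counted pairs from 95 reactions), the median sizes are 2.0 kcal/mol for the shift of a reaction energy and 0.5 kcal/mol for the change of a difference; in eight pairs out of ten the change stays at 1.1 kcal/mol or less; a lower member can be named in electronic energy in 86 pairs: in free energy the same member is lower in 70, the other in none, and the call is too close in 16; the pairs counted for the class include this pair. For a pair of the class that was not counted, carry the difference in electronic energy over unchanged; eight times out of ten the difference in free energy lies within 1.1 kcal/mol of that; in 70 of the 86 ranked pairs the lower member stays the same; one reaction energy alone shifts by 2.0 kcal/mol in the median, at least double the 0.5 kcal/mol of a difference; the counts compare one setting with the other and give no verdict on the harmonic treatment. For this pair the rule is off by 0.4 kcal/mol, a miss within the 1.1 kcal/mol that covers eight pairs in ten; in electronic energy as in free energy, the lower reaction energy belongs to the tert-butyl member.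

How often such an estimate holds was counted on some computed cases of the class; for further cases it may hold less often.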